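Take the bonds of `C/C(CC#N)=[C:7]1\[CH2:1][C:2](=O)[O:8]1>>CC(CC#N)=[C:7]=[O:8].O=[C:2]=[CH2:1]` by their labels: C1-C7 and C2-O8 have to break, and C1-C2 and O8-C7 each rise to a double bond. As drawn, from left to right, this step is a [2+2] cycloreversion of a 4-alkylidene beta-lactone to two ketenes. The starting material is one molecule, `C/C(CC#N)=[C:7]1\[CH2:1][C:2](=O)[O:8]1`, built on a four-membered ring of C1, C2, O8 and C7. Going round that ring as a bench chemist reads a drawing, C1 is a methylene carbon with two hydrogens, joined on one side to C7 and on the other to C2. C2 is the lactone carbonyl carbon: it carries an oxygen outside the ring through a double bond, and it is tied to the ring oxygen O8 through a single bond. O8 links C2 to C7. C7 has no hydrogen, and outside the ring it has a double bond to an unlabelled carbon. That unlabelled carbon bears a methyl group and a cyanomethyl group, which is a methylene carrying the cyano group. The methyl group and the cyanomethyl group keep all their bonds in this step. Two molecules leave the ring. C1 and C2 make up the unsubstituted ketene `[CH2:1]=[C:2]=O`, with C1 still bearing its two hydrogens and C2 its carbonyl oxygen. C7 and O8 end up in `CC(=[C:7]=[O:8])CC#N`, where O8 is now a terminal oxygen and C7 stands between it and the carbon with the methyl and cyanomethyl groups. Barriers from the reactant at its lowest located minimum, in electronic energy, in the gas phase, on geometries optimised at B3LYP-D3(BJ)/def2-SVP. At B3LYP-D3(BJ)/def2-SVP this step's barrier is 48.6 kcal/mol, at B3LYP-D3(BJ)/def2-TZVP 44.2 kcal/mol: a move by -4.4 kcal/mol. Eight of ten of the 42 steps of its class computed alike show a move between -4.5 kcal/mol and -3.4 kcal/mol, with a median of -4.1 kcal/mol: this step lies inside that span. The barrier at B3LYP-D3(BJ)/def2-SVP with the class's median added came within 0.7 kcal/mol of the barrier at B3LYP-D3(BJ)/def2-TZVP in eight of ten or more of these steps: allow for as much on a next step of the class. For this step too the sum came within the allowance: 44.5 kcal/mol, 0.3 kcal/mol from its barrier at B3LYP-D3(BJ)/def2-TZVP; taken as it is, the barrier at B3LYP-D3(BJ)/def2-SVP misses that at B3LYP-D3(BJ)/def2-TZVP by 4.4 kcal/mol; this step is one of the 42 steps counted.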